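`CC(=O)/[C:6](C)=[S+:8]/[O-:7].CC(=O)[C:3]#[CH:4]`

Two bonds have to be made, C6-C4 and O7-C3, and the reaction as drawn is `CC(=O)/[C:6](C)=[S+:8]/[O-:7].CC(=O)[C:3]#[CH:4]>>CC(=O)[C@@:6]1(C)[S:8][O:7][C:3](C(C)=O)=[CH:4]1`. As drawn, from left to right, this step is a 1,3-dipolar cycloaddition of a sulfine (a thiocarbonyl oxide) to an alkyne. This sulfine has two forms, and this step starts from the one with the larger group on carbon across from the oxygen; its barrier and reaction energy count from that form alone.

Take nothing on trust, and begin with what the drawing itself allows. In the sulfine, C6 carries a methyl group and an acetyl group and is doubly bonded to S8. S8 bears the formal positive charge and is singly bonded to O7, which bears the formal negative charge. In the alkyne, C3 carries an acetyl group, C4 carries a hydrogen, and the two atoms are triply bonded. The ring of the drawn product holds five atoms: C6, S8, O7, C3 and C4. In that ring C6-S8 drops to a single bond, and C4-C3 is drawn as a double bond. Every pair of atoms bonded on the left is still bonded on the right, so the drawing shows nothing lost outright.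

Heights and timing lie outside the drawing. For those, unless the sentence names something else, read every energy as electronic energy at B3LYP-D3(BJ)/def2-SVP in the gas phase and every barrier as measured from the complex of the two partners; charges are IAO charges and bond orders are Wiberg bond orders in the IAO basis.

Test the atoms that must meet. How far is C6 from C4 on the climb, and how far is O7 from C3? The point at 26% of the stretch of the path in which the bonds change has an electronic energy at B3LYP-D3(BJ)/def2-SVP in the gas phase of 20.4 kcal/mol above the complex of the two partners, with 2.21 Å for C6-C4 (bond order 0.27), 2.37 Å for O7-C3 (0.16).

How high is the barrier those atoms have to pass? The calculation gives a 21.4 kcal/mol barrier above the complex of the two partners, in electronic energy at B3LYP-D3(BJ)/def2-SVP in the gas phase. Beside it stands a 28.2 kcal/mol barrier above the complex of the two partners, in electronic energy at ωB97M-V/def2-TZVP//B3LYP-D3(BJ)/def2-SVP in the gas phase.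

And where does the top stand, measured along the changes at C6-C4 and O7-C3? The transition state lies at 35% of the stretch of the path in which the bonds change. How far have the bond changes really come at that top? Judged by how far the bond changes have come at the transition state, 32% on average (under 40% early, over 60% late), the transition state is early; the per cent of the stretch says where it lies on the way, which is another measure.

A sceptic still wants the timing of the two new bonds. Do C6-C4 and O7-C3 form together, or does one wait for the other? Along the path O7-C3 lags behind C6-C4. By how much, for each of them? C6-C4 reaches half of its change at 40% of the stretch of the path in which the bonds change, and O7-C3 reaches half of its change at 60% of that stretch. The path has a single stage.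

Look once more at C6-C4 and O7-C3. What stands between those atoms at the last point the calculation offers on this stretch? The point at 96% of the stretch of the path in which the bonds change has an electronic energy at B3LYP-D3(BJ)/def2-SVP in the gas phase of 30.5 kcal/mol below the complex of the two partners, with 1.55 Å for C6-C4 (bond order 0.96), 1.45 Å for O7-C3 (0.97). The point at 96% of that stretch is not the path's end: its energy stands 22.8 kcal/mol above the minimum at the product end of the path. The step has a -53.3 kcal/mol reaction energy between the minima at the two ends of the path, in electronic energy at B3LYP-D3(BJ)/def2-SVP in the gas phase. Oxidised sulfur needs a larger basis than def2-SVP. With the geometries unchanged, a better level, ωB97M-V/def2-TZVP, gives this step a reaction energy of -45.6 kcal/mol.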